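The reaction is `C[C-:5]=[N+:6]=[C:4](C)O.O[CH3:7]>>C/[C:5](=[N:6]/[CH:4](C)O)[CH2:7]O`. A methyl group sits on C5, a methyl group and a hydroxyl group sit on C4, and a hydroxyl group sits on C7.

The steps of one class all share one pattern of changing bonds between the same elements; in this step a carbon-carbon bond forms, a carbon-hydrogen bond forms, a carbon-hydrogen bond breaks and a carbon-nitrogen double bond becomes a single bond; the members are steps that start from two molecules, taken from a public data set and computed anew. The class takes in which changing bonds share an atom and leaves out all else in a structure; in size the members go up to 10 non-hydrogen atoms.

What is each molecule? The first reactant has C5, N6 and C4 in a row, joined by two double bonds. C5 bears a formal negative charge and no hydrogen, N6 bears a formal positive charge, and the molecule as a whole is neutral. The second reactant is methanol, in which C7 also bears three hydrogens, H7 among them.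

Which bonds change between these atoms? C7-C5 forms, and it joins the two molecules into one. C7-H7 breaks and C4-H7 forms in the same step, and H7 ends on C4, the carbon at the other end of the row from C5. C4-N6 drops to a single bond.

What is new in the product? It is one molecule, `C/[C:5]([CH2:7]O)=[N:6]/[CH:4](C)O`, with no formal charges. C5 now bears C7 with its hydroxyl group beside the methyl group, and C4 now bears the former H7 beside its methyl and hydroxyl groups.

Both barriers count from the separated molecules, at B3LYP-D3(BJ)/def2-SVP, with geometries and harmonic frequencies of that level, as ideal gases at 298.15 K and 1 atm each; in this class two molecules meet at the saddle point. Zero-point energy, thermal enthalpy and entropy all change on the way up; the first two changes, and minus the temperature times the third, make the electronic barrier a free energy of activation. This step's barrier is 35.5 kcal/mol in electronic energy and 45.8 kcal/mol in free energy: a correction of +10.3 kcal/mol. +12.2 kcal/mol is the entropy term by itself: where two molecules moved and turned freely, one unit does so at the saddle point, and the rest has become vibration.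

64 steps of the class are counted: their median correction is +9.7 kcal/mol, and four of five run from +8.0 kcal/mol to +11.4 kcal/mol; this step's correction lies inside that range. With only the electronic barrier of a further step in hand: add 9.7 kcal/mol, keep 1.7 kcal/mol as margin; at least four of five counted steps lay inside. Here: 35.5 kcal/mol plus 9.7 kcal/mol makes 45.2 kcal/mol, against 45.8 kcal/mol computed: 0.6 kcal/mol apart, inside the margin.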